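`CC(=O)N(C)[C:1]1=[CH:6][C:2](=[O:7])[C:4](=[O:10])[O:9]1>>CC(=O)N(C)[C:1]([CH:6]=[C:2]=[O:7])=[O:9].[C-:4]#[O+:10]`

`Cl[C:1]1=[CH:6][C:2](=[O:7])[C:4](=[O:10])[O:9]1>>Cl[C:1]([CH:6]=[C:2]=[O:7])=[O:9].[C-:4]#[O+:10]`

As drawn, from left to right, either reaction is a loss of carbon monoxide from a furan-2,3-dione to an alpha-oxoketene.

In the acetyl(methyl)amino member and the chloro member alike, the starting molecule is a five-membered ring holding one oxygen and two neighbouring carbonyl groups. Go round the ring: C1 is double-bonded to C6, C6 carries a hydrogen, C2 bears the carbonyl oxygen O7, C4 bears the carbonyl oxygen O10, and the ring oxygen O9 joins C4 back to C1. Two bonds break, O9-C4 and C4-C2, and none forms. C4 leaves the ring with O10 as carbon monoxide, and C4-O10 rises to a triple bond. In what remains, O9-C1 rises to a double bond, C2-C6 rises to a double bond, and C6-C1 drops to a single bond. The ring is now an open chain: C1 is a carbonyl carbon, and C6 and C2 make up the ketene end with O7.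

The one group that is changed sits on C1. The acetyl(methyl)amino member has a nitrogen there, bearing a methyl and an acetyl; the chloro member has a chlorine. C1 has bonds that change order, and it stands next to O9, the atom that loses its bond to C4. The group stays on C1 in the alpha-oxoketene, the product that forms alongside carbon monoxide.

All barriers here are electronic energies from one level, B3LYP-D3(BJ)/def2-SVP; for either member a barrier is the height above the reactant at its lowest located minimum; one set of geometries, from the gas phase, serves both media; no lower barrier is named where the two lie within 1.0 kcal/mol.

The acetyl(methyl)amino member's barrier stands at 23.6 kcal/mol and the chloro member's at 17.6 kcal/mol in the gas phase; between the two lies a gap of 6.0 kcal/mol, the chloro member being the lower.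

In a conductor-like polarizable continuum model of toluene the barrier is 25.8 kcal/mol for the acetyl(methyl)amino member and 18.7 kcal/mol for the chloro member; between the two lies a gap of 7.1 kcal/mol, the chloro member being the lower.

With the change of medium the acetyl(methyl)amino member's barrier moves by +2.2 kcal/mol and the chloro member's by +1.1 kcal/mol; the chloro member's barrier less the acetyl(methyl)amino member's makes a gap of -6.0 kcal/mol before the change and of -7.1 kcal/mol after, a move of 1.1 kcal/mol.

With 345 pairs of 238 reactions of this class counted, 1.6 kcal/mol is the median size of a barrier's move and 0.2 kcal/mol that of a gap's; eight of ten gaps move by 0.5 kcal/mol or less; 196 of the pairs have a gap that is called in the gas phase: in the conductor-like model of toluene the order is kept in 185 of these, turned round in none and too close to call in 11; this pair is one of those counted.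

For a further pair of this class, what the gap is in the gas phase serves as the estimate in the conductor-like model of toluene, and eight of ten stay within 0.5 kcal/mol of that; the barriers themselves move at least twice as far: 1.6 kcal/mol in the median against 0.2 kcal/mol; the 0.5 kcal/mol comes from the spread of the gaps' moves and says nothing of the error of the continuum model.

This pair's gap moves by 1.1 kcal/mol, beyond the allowance of 0.5 kcal/mol; the chloro member has the lower barrier in the gas phase and in the conductor-like model of toluene alike: the order holds.

How often such an estimate holds was counted on some computed cases of the class; for further cases it may hold less often.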